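Here is the step as drawn: `C1C(=NN([C@@H]1c1cc(Cl)cc(Cl)[c:4]1[O-:8])C(=O)C)c1ccc(cc1)OC.[Br:3][CH2:9]C=C>>COc1ccc(cc1)C1C[C@@H](c2cc(cc([c:4]2[O:8][CH2:9]C=C)Cl)Cl)N(N=1)C(C)=O.[Br-:3]`. What sits on the reacting atoms? O8 carries the formal negative charge and is bonded to ring carbon C4. One ring neighbour of C4 bears a chlorine, and the other bears a five-membered ring with an acetyl group on nitrogen. A second chlorine stands opposite C4 in the benzene ring. On the other partner, C9 is a methylene carbon that bears Br3 and a vinyl group. Which bonds have to change? One bond forms, O8-C9, and one breaks, C9-Br3.

The step is an SN2 attack on an alkyl halide by an aryloxide.

So what would you expect from these structures? The forecaster thought that the charge on O8 was spread into the ring and drawn off further by the two chlorines. The oxygen would then be a tamed, stabilised nucleophile. The forecaster reasoned that this should make the barrier higher than for a small alkoxide, and that the allylic carbon and the good leaving group should keep it from being large. The forecaster expected a fairly balanced transition state because a stabilised phenoxide is a poorer nucleophile. The carbon-bromine bond should be stretched there, and the carbon-oxygen bond should be long compared with its final length.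

Now look at the structures themselves. The reactant side has C9-Br3 at 1.98 Å at the reactant end. How long are the two bonds at the saddle point? The computed structure has lengths of 2.05 Å for O8-C9 and 2.52 Å for C9-Br3 at the saddle point. Turning to the forming bond, the guess of 2.03 Å for O8-C9 is 0.02 Å shorter than the calculated value. The guess of 2.35 Å for C9-Br3 is 0.17 Å shorter than the calculated value. The product has O8-C9 of length 1.46 Å at the product end of the path.

What do the bond orders say? Wiberg bond orders and charges come from GFN2-xTB. The saddle point carries a bond order of 0.29 for O8-C9 at the saddle point and a bond order of 0.45 for C9-Br3. And which partner gives electrons? The substrate has given up charge at the saddle point, and the allyl bromide has taken up charge at the saddle point.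

How high is the climb? Both energies and geometries were taken from a neural network potential named OrbMol v2. Counting starts at the two partners' complex, in gas-phase electronic energy, if nothing else is said. The computation finds a 14.7 kcal/mol barrier. The blind guess of 13.0 kcal/mol for the barrier lies 1.7 kcal/mol under the calculated value. The barrier belongs to one initial conformer. The potential stands in for ωB97M-V in def2-TZVPD.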